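`C[B:7](C)[O:3][CH:6]=[CH2:1].CC(C)(Cl)[CH:2]=[O:8]`

Six atoms make up the ring in which the bonds change: C1, C2, O8, B7, O3 and C6. The reaction as drawn is `C[B:7](C)[O:3][CH:6]=[CH2:1].CC(C)(Cl)[CH:2]=[O:8]>>CC(C)(Cl)[C@H:2]([CH2:1][CH:6]=[O:3])[O:8][B:7](C)C`

As drawn, from left to right, this step is an aldol addition of a boron enolate to an aldehyde over a ring of six in which boron passes from the enolate's oxygen to the aldehyde's. Partner A is `[CH2:1]=[CH:6][O:3][B:7](C)C`, which bears C1, O3, C6 and B7, and partner B is `CC(C)(Cl)[CH:2]=[O:8]`, which bears C2 and O8.

Which bonds have to change on the way across? C1-C2 and B7-O8 form, and O3-B7 breaks. C1-C6 drops to a single bond, O8-C2 drops to a single bond, and C6-O3 rises to a double bond.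

What stands on the reacting atoms? B7 carries two methyl groups. C1 is a methylene end. C2 carries one hydrogen and a carbon with chlorine and two methyl groups.

What shape does the ring take at the saddle point, and how long are the three bonds there? The ring is a chair, and the optimised structure has C1-C2 at 2.26 Å and B7-O8 at 1.57 Å and O3-B7 at 1.53 Å at the transition state.

How far has each of the three come? By bond order is meant the Wiberg bond order in the IAO basis, by charge the IAO charge, at B3LYP-D3(BJ)/def2-SVP. On that measure, C1-C2 has made 33% of its change in bond order at the transition state, B7-O8 has made 57% of its change in bond order, and O3-B7 has made 35% of its change in bond order. B7-O8 is further along than C1-C2 at the transition state, and at the transition state, O3-B7 and C1-C2 are about equally far along.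

Where does this place the saddle point on the path? The three forming and breaking bonds have made 42% of their change in bond order on average at the transition state, and this is a central transition state.

Which partner gives electrons on the way there? In the calculation, partner B has given up 0.09 e of charge at the transition state, and partner A has taken up 0.09 e of charge at the transition state.

Which pair of frontier orbitals stands closer? The gap from the HOMO of partner B to the LUMO of partner A at B3LYP-D3(BJ)/def2-SVP, 7.4 eV, is larger than the gap from the HOMO of partner A to the LUMO of partner B at B3LYP-D3(BJ)/def2-SVP, 5.5 eV.

Energy now enters the account. Energies are given in electronic energy at ωB97M-V/def2-TZVP//B3LYP-D3(BJ)/def2-SVP in the gas phase and a barrier is counted from the separated molecules, unless something else is named.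

What does it cost to bend each partner into shape? The electronic distortion energy of partner B at B3LYP-D3(BJ)/def2-SVP in the gas phase, 10.0 kcal/mol, is smaller than that of partner A, 39.9 kcal/mol. Once bent, the two meet with an electronic interaction energy of -51.0 kcal/mol between the two distorted partners at the transition state at B3LYP-D3(BJ)/def2-SVP in the gas phase.

How high is the barrier? The path crosses the saddle point with a 4.0 kcal/mol barrier at ωB97M-V/def2-TZVP//B3LYP-D3(BJ)/def2-SVP in the gas phase, in electronic energy, above the separated molecules.

Where does the step end? The computed step closes with a reaction energy of -28.8 kcal/mol at ωB97M-V/def2-TZVP//B3LYP-D3(BJ)/def2-SVP in the gas phase, in electronic energy, between the separate, relaxed molecules of the two sides.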